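Read the drawing first: `[CH:7]#[N+:4][S-:6].C[C:3](C)=[CH:8]CC#N>>C[C:3]1(C)[S:6][N:4]=[CH:7][C@H:8]1CC#N`. The alkene `C[C:3](C)=[CH:8]CC#N` is common to both members: two methyl groups on C3, and a cyanomethyl arm and one hydrogen on C8. The other molecule is `[CH:7]#[N+:4][S-:6]` in the hydrogen member, with hydrogen on C7, and `N#CC[C:7]#[N+:4][S-:6]` in the cyanomethyl member, with a cyanomethyl group on C7. In both, C7 is joined to N4, and N4 to the terminal S6. The group that varies sits directly on C7, an atom that gains a bond. Two bonds form, C7-C8 and S6-C3, while C8-C3 drops to a single bond and C7-N4 drops from a triple to a double bond. The ring in `CC1(C)SN=C(CC#N)[C@H]1CC#N` is five-membered, and its two cyanomethyl groups stand on neighbouring ring atoms.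

The forecaster reasoned that the cyano group would withdraw only weakly through the intervening methylene. The forecaster reasoned that the unsubstituted molecule would need less distortion to reach the transition state. The forecaster expected a cyanomethyl group on C7 to add a torsional cost at the forming bond. The forecaster concluded that these penalties would outweigh the weak inductive benefit, and that the hydrogen member would have the lower barrier.

Unless something else is named, an energy here is an electronic energy at ωB97M-V/def2-TZVP on geometries from B3LYP-D3(BJ)/def2-SVP in the gas phase, and a barrier is counted from the separated molecules. As for the direction of the effect, the blind forecast that the hydrogen member would have the lower barrier does not hold: the barrier in electronic energy above the separated molecules at ωB97M-V/def2-TZVP//B3LYP-D3(BJ)/def2-SVP in the gas phase for the cyanomethyl member, 6.9 kcal/mol, is lower than that for the hydrogen member, 9.8 kcal/mol. The blind forecast of 1.5 kcal/mol for the gap by which the hydrogen member would lie below the other, both barriers taken in electronic energy above the separated molecules at ωB97M-V/def2-TZVP//B3LYP-D3(BJ)/def2-SVP in the gas phase, came out 4.4 kcal/mol too large. Between the two members, the barrier in electronic energy above the separated molecules at ωB97M-V/def2-TZVP//B3LYP-D3(BJ)/def2-SVP in the gas phase of the cyanomethyl member lies 2.9 kcal/mol below that of the hydrogen member.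

Now the two transition states. The varied group stands on C7. The next bond to ask about is C7-C8. C7-C8 at the transition state of the cyanomethyl member, 2.26 Å, is longer than that bond at the transition state of the hydrogen member, 2.21 Å. The other new bond is S6-C3. S6-C3 at the transition state of the cyanomethyl member, 2.82 Å, is shorter than that bond at the transition state of the hydrogen member, 2.86 Å.

By bond order is meant the Wiberg bond order in the IAO basis, at B3LYP-D3(BJ)/def2-SVP. On progress and evenness, the two members are about the same in the mean share of their change in bond order that the two forming bonds have made and the synchronicity, all at the transition state. The transition state is early in both members.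

Now the product side: the reaction energy in electronic energy between the separate, relaxed molecules of the two sides at ωB97M-V/def2-TZVP//B3LYP-D3(BJ)/def2-SVP in the gas phase for the hydrogen member, -51.8 kcal/mol, is higher than that for the cyanomethyl member, -57.8 kcal/mol. One last look at the barriers: the barrier in electronic energy above the separated molecules at B3LYP-D3(BJ)/def2-SVP in the gas phase for the hydrogen member, 4.8 kcal/mol, is higher than that for the cyanomethyl member, 1.5 kcal/mol.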